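I start with the drawing and nothing else. One molecule is `Fc1ccccc1[C:6]#[N+:2][S-:7]`. I see a fluorophenyl ring on C6, with its fluorine ortho to the point of attachment. C6 is triple-bonded to N2, N2 carries the positive charge, and S7 closes the chain with the negative charge. The other molecule is `FC(F)[C:5]#[CH:9]`. This is a terminal alkyne: C5 carries the difluoromethyl group and C9 carries a hydrogen.

I fix the reacting ends next. C6 and S7 are the two ends of the chain, and each must bond to an alkyne carbon. I count two ways of pairing them, and I write both down.

On the substituted carbon at sulfur path, C6-C9 forms and S7-C5 forms: `Fc1ccccc1[C:6]#[N+:2][S-:7].FC(F)[C:5]#[CH:9]>>Fc1ccccc1-[c:6]1[n:2][s:7][c:5](C(F)F)[cH:9]1`. The difluoromethyl group then stands on the ring carbon bonded to sulfur, in `Fc1ccccc1-c1cc(C(F)F)sn1`.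

On the substituted carbon at carbon path, C6-C5 forms and S7-C9 forms: `Fc1ccccc1[C:6]#[N+:2][S-:7].FC(F)[C:5]#[CH:9]>>Fc1ccccc1-[c:6]1[n:2][s:7][cH:9][c:5]1C(F)F`. The difluoromethyl group then stands on the ring carbon bonded to C6, in `Fc1ccccc1-c1nscc1C(F)F`.

Each product is drawn with a five-membered ring in which nitrogen and sulfur are neighbours. I have the fork, and I turn to what a forecaster made of it.

The forecaster reasoned that the difluoromethyl group would bias the alkyne weakly. The forecaster judged that neither alkyne carbon would be strongly favoured electronically. It thought that the fluorophenyl ring would make C6 the demanding end. The forecaster argued that the long sulfur-to-carbon bond would tolerate a substituted partner well, whereas the carbon-to-carbon bond at C6 should be shorter and less forgiving. It reasoned that the substituted carbon at carbon path would put the two groups next to each other, and that its transition state would suffer for that. It reasoned that the other path would bring the small carbon C9 to that site. The forecaster expected that the substituted carbon at sulfur path would have the lower barrier.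

One convention has to come in here: energies are given in electronic energy at ωB97M-V/def2-TZVP//B3LYP-D3(BJ)/def2-SVP in the gas phase, unless something else is named, and a barrier is counted from the separated molecules. Now the two barriers. The blind forecast that the substituted carbon at sulfur path would have the lower barrier does not hold: the barrier in electronic energy above the separated molecules at ωB97M-V/def2-TZVP//B3LYP-D3(BJ)/def2-SVP in the gas phase on the substituted carbon at carbon path, 8.2 kcal/mol, and that on the substituted carbon at sulfur path, 8.3 kcal/mol, are about the same.

I want the gap as a single figure. The barrier in electronic energy above the separated molecules at ωB97M-V/def2-TZVP//B3LYP-D3(BJ)/def2-SVP in the gas phase of the substituted carbon at sulfur path and that of the substituted carbon at carbon path lie 0.1 kcal/mol apart, which counts as about the same. The substituted carbon at carbon path and the substituted carbon at sulfur path lie too close to name a winner.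

I leave the heights there and go into the saddle points. My question now is how much of each new bond exists at that moment. The bond orders are of Wiberg's kind, in the IAO basis, at B3LYP-D3(BJ)/def2-SVP. Where do the two saddle points stand on the way to the ring? The transition state is early in both paths.

I take the substituted carbon at sulfur path now. Its new bonds are C6-C9 and S7-C5. Here C6-C9 has made 19% of its change in bond order at the transition state of the substituted carbon at sulfur path, and S7-C5 has made 18% of its change in bond order. C6-C9 and S7-C5 are about equally far along at the transition state of the substituted carbon at sulfur path.

Then I repeat the reading for the substituted carbon at carbon path, with C6-C5 and S7-C9 as its new bonds. Here C6-C5 has made 17% of its change in bond order at the transition state of the substituted carbon at carbon path, and S7-C9 has made 21% of its change in bond order. S7-C9 and C6-C5 are about equally far along at the transition state of the substituted carbon at carbon path.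

I set the two saddle points side by side. How much bond making has each done on average? The mean share of their change in bond order that the two forming bonds have made at the transition state of the substituted carbon at carbon path, 19%, and that at the transition state of the substituted carbon at sulfur path, 18%, are about the same. And how evenly do the two new bonds grow on each path? The synchronicity at the transition state of the substituted carbon at sulfur path, 0.97, is larger than that at the transition state of the substituted carbon at carbon path, 0.89.

I turn from the saddle points to the two rings. How much energy lies between the starting molecules and each product? The reaction energy in electronic energy between the separate, relaxed molecules of the two sides at ωB97M-V/def2-TZVP//B3LYP-D3(BJ)/def2-SVP in the gas phase on the substituted carbon at carbon path, -91.6 kcal/mol, and that on the substituted carbon at sulfur path, -90.6 kcal/mol, are about the same.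

One last look at the barriers, now from the geometry calculations themselves. Taking the pairings in the order I have used, I get a barrier on the substituted carbon at sulfur path of 4.9 kcal/mol in electronic energy above the separated molecules at B3LYP-D3(BJ)/def2-SVP in the gas phase. Beside it stands a barrier on the substituted carbon at carbon path of 3.9 kcal/mol in electronic energy above the separated molecules at B3LYP-D3(BJ)/def2-SVP in the gas phase.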